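`C=C[N:9]=[N+:7]=[N-:4].CCOC[C:1]#[CH:8]`

Two bonds have to be made on this board, N9-C8 and N4-C1, and the drawing asks us to break none outright: `C=C[N:9]=[N+:7]=[N-:4].CCOC[C:1]#[CH:8]>>C=C[n:9]1[n:7][n:4][c:1](COCC)[cH:8]1`. Let us read the left side slowly. In `C=C[N:9]=[N+:7]=[N-:4]` the three nitrogens stand in a row, with N9 carrying the vinyl group, N7 in the middle with the formal positive charge, and N4 at the open end with the formal negative charge. In `[CH:8]#[C:1]COCC` the triple bond is C8-C1: C8 carries the hydrogen, and C1 carries the methylene group that leads on through the ether oxygen to the ethyl group. The labels pair the ends: N9 goes to C8, the carbon with the hydrogen, and N4 goes to C1, the carbon with the side chain. Turning to the right side, `C=C[n:9]1[cH:8][c:1](COCC)[n:4][n:7]1` holds a ring of five atoms, three nitrogens in a row and two carbons, with the vinyl group on one nitrogen and the ether side chain on one carbon. Each molecule on the left is open-chain, so the ring on the right is closed by exactly these two new bonds, N9-C8 and N4-C1.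

The step drawn here, read from left to right, is a 1,3-dipolar cycloaddition of an azide to an alkyne.

We fix our conventions now: unless the sentence names something else, read every energy as electronic energy at B3LYP-D3(BJ)/def2-SVP in the gas phase and every barrier as measured from the complex of the two partners. For the bonds, bond orders are Wiberg bond orders in the IAO basis and charges are IAO charges.

We put our finger on N9-C8 and N4-C1, the two bonds the drawing makes. In the calculation, once 4% of the stretch of the path in which the bonds change lies behind, the electronic energy at B3LYP-D3(BJ)/def2-SVP in the gas phase has come to 13.1 kcal/mol above the complex of the two partners; N9-C8 measures 2.45 Å (bond order 0.08), N4-C1 measures 2.54 Å (0.07).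

Where does the transition state lie on the stretch in which N9-C8 and N4-C1 change? 32% of the stretch of the path in which the bonds change lies before the transition state. The two forming bonds have made 22% of their change in bond order at the transition state, on average: by that measure (under 40% early, over 60% late) it is early; where it lies on the way, in per cent of the stretch, is another measure.

How high is the transition state above the complex of the two partners? The calculation arrives at a barrier that comes to 18.3 kcal/mol in electronic energy above the complex of the two partners at B3LYP-D3(BJ)/def2-SVP in the gas phase. Beside it stands a barrier that comes to 23.0 kcal/mol in electronic energy above the complex of the two partners at ωB97M-V/def2-TZVP//B3LYP-D3(BJ)/def2-SVP in the gas phase.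

And how do N9-C8 and N4-C1 stand on the far side of the transition state? Once 77% of the stretch of the path in which the bonds change lies behind, the electronic energy at B3LYP-D3(BJ)/def2-SVP in the gas phase has come to 17.6 kcal/mol below the complex of the two partners; N9-C8 measures 1.74 Å (bond order 0.89), N4-C1 measures 1.56 Å (1.02).

The path goes on beyond the point at 77% of that stretch: the energy there is still 50.2 kcal/mol above the minimum at the product end of the path. For the whole step we write down a -67.8 kcal/mol reaction energy in electronic energy between the minima at the two ends of the path at B3LYP-D3(BJ)/def2-SVP in the gas phase.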